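`COC(=O)[C:2]1=[C:8](C)[CH2:6][S@:4](=O)[O:9][CH2:7]1`

Exam question: what does the group on C2 do to the barrier of the step `COC(=O)[C:2]1=[C:8](C)[CH2:6][S@:4](=O)[O:9][CH2:7]1>>COC(=O)[C:2]([C:8](C)=[CH2:6])=[CH2:7].O=[S:4]=[O:9]` when methoxycarbonyl gives way to chloro, as in `C[C:8]1=[C:2](Cl)[CH2:7][O:9][S@:4](=O)[CH2:6]1>>C[C:8]([C:2](Cl)=[CH2:7])=[CH2:6].O=[S:4]=[O:9]`?

Both reactants are built on a six-membered ring of C2, C8, C6, S4, O9 and C7. C2 carries the varied group and is double-bonded to C8. C8 carries a methyl group and is bonded to C6, the methylene carbon on sulfur. C7, the other methylene carbon, is bonded to the ring oxygen O9 and to C2. The varied group thus sits next to C7, one of the two carbons that lose a bond. As drawn, C6-S4 and C7-O9 break, sulfur dioxide leaves, C2-C7, C6-C8 and S4-O9 each rise to a double bond, and C8-C2 drops to a single bond.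

The forecaster reasoned that C7, C2 and C8 would carry partial positive charge at the transition state. It expected the ester group to destabilise that charge, and it thought the chlorine would withdraw much less. The forecaster thought the lone pairs of chlorine would give some back-donation as well. The forecaster reasoned that the ester would gain no new conjugation on release of the diene. The forecaster expected the chloro member to reach its transition state more easily. It judged that the effect would be attenuated, with the group on the central carbon of the allylic fragment.

Unless the sentence names something else, read every energy as electronic energy at ωB97M-V/def2-TZVP on geometries from B3LYP-D3(BJ)/def2-SVP in the gas phase and every barrier as measured from the reactant at its lowest located minimum. The members are compared by their exo transition states, and the endo ones are left out. The blind forecast that the chloro member would have the lower barrier does not hold: the barrier in electronic energy above the reactant at its lowest located minimum at ωB97M-V/def2-TZVP//B3LYP-D3(BJ)/def2-SVP in the gas phase for the methoxycarbonyl member, 24.1 kcal/mol, is lower than that for the chloro member, 27.9 kcal/mol. As for the size of the gap, the blind forecast of 1.5 kcal/mol for the gap by which the chloro member would lie below the other, both barriers taken in electronic energy above the reactant at its lowest located minimum at ωB97M-V/def2-TZVP//B3LYP-D3(BJ)/def2-SVP in the gas phase, came out 5.3 kcal/mol too large. In the calculation, the barrier in electronic energy above the reactant at its lowest located minimum at ωB97M-V/def2-TZVP//B3LYP-D3(BJ)/def2-SVP in the gas phase of the chloro member lies 3.8 kcal/mol above that of the methoxycarbonyl member.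

Now the transition states, bond by bond. The bond orders are of Wiberg's kind, in the IAO basis, at B3LYP-D3(BJ)/def2-SVP. C2 is joined to C7. The next bond to ask about is C7-O9, and its partner in breaking is C6-S4. The optimised structures have 2.37 Å for C6-S4 and 1.97 Å for C7-O9 at the transition state of the methoxycarbonyl member, against 2.32 Å for C6-S4 and 1.95 Å for C7-O9 at the transition state of the chloro member. The two members are about the same in the C7-O9 distance, the mean share of their change in bond order that the two breaking bonds have made and the synchronicity, all at the transition state. For the bond at the far side of the ring from the varied group, C6-S4 at the transition state of the chloro member, 2.32 Å, is shorter than that bond at the transition state of the methoxycarbonyl member, 2.37 Å. Within the methoxycarbonyl member, at the transition state of the methoxycarbonyl member, C6-S4 and C7-O9 are about equally far along. As for the place of the saddle point on the path, the transition state is central in both members.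

The step ends in the separate diene and sulfur dioxide, and the reaction energy in electronic energy between the separate, relaxed molecules of the two sides at ωB97M-V/def2-TZVP//B3LYP-D3(BJ)/def2-SVP in the gas phase for the methoxycarbonyl member, 10.6 kcal/mol, and that for the chloro member, 10.0 kcal/mol, are about the same. For the barriers at the level of the geometries themselves, the barrier in electronic energy above the reactant at its lowest located minimum at B3LYP-D3(BJ)/def2-SVP in the gas phase for the methoxycarbonyl member, 18.9 kcal/mol, is lower than that for the chloro member, 22.9 kcal/mol.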